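`O=[c:1]1[o:8][n:6][c:3](-[c:7]2ccc(-c3ccco3)cc2)[o:5]1`

C7-N6 is the new bond to be made. C7-C3, N6-O8 and C1-O5 are the bonds to be broken. Their atoms carry these labels in the reaction as drawn, `O=[c:1]1[o:8][n:6][c:3](-[c:7]2ccc(-c3ccco3)cc2)[o:5]1>>O=[C:1]=[O:8].c1coc(-c2cc[c:7]([N:6]=[C:3]=[O:5])cc2)c1`. The step drawn here, read from left to right, is a loss of carbon dioxide from a dioxazolone to an isocyanate (the Lossen type). The reactant, `O=[c:1]1[o:8][n:6][c:3](-[c:7]2ccc(-c3ccco3)cc2)[o:5]1`, is built on a five-membered ring of two carbons, two oxygens and one nitrogen. Going round that ring, the atoms run C1, O8, N6, C3, O5 and back to C1. C1 is a carbonyl carbon: beside its own unlabelled oxygen, it is bonded to O8 and to O5, and it carries no carbon group. N6 carries no hydrogen and no group of any kind; its only neighbours are O8 and C3. C3 carries the one substituent of the ring, a benzene ring joined through C7. On that benzene ring, the carbon para to C7 bears a furan ring, attached through the furan carbon next to the furan oxygen. Two molecules stand on the product side. One is carbon dioxide, `O=[C:1]=[O:8]`, made up of C1, O8 and the carbonyl oxygen. The other is the aryl isocyanate, `c1coc(-c2cc[c:7]([N:6]=[C:3]=[O:5])cc2)c1`, in which the chain N6, C3, O5 hangs from C7 through nitrogen. C7-N6 forms and C7-C3 breaks: C7 passes from C3 to N6. N6-O8 breaks and C1-O5 breaks, and these two losses open the ring. O8-C1 rises to a double bond in the carbon dioxide, and C3-O5 rises to a double bond in the isocyanate. Electronic energies in the gas phase are used throughout; the geometries come from B3LYP-D3(BJ)/def2-SVP and stay the same at both levels; each reaction energy is taken between the separate, relaxed molecules of the two sides. This step's reaction energy reads -39.0 kcal/mol at M06-2X/def2-TZVP and -37.5 kcal/mol at ωB97M-V/def2-TZVP; the shift is +1.5 kcal/mol. Within the class, over 256 counted steps, the median shift is +1.6 kcal/mol and eight of ten fall between +1.4 kcal/mol and +1.9 kcal/mol; this step, one of those counted, lies inside that span. Given a further step of the class, the class's rule gives that step's reaction energy at ωB97M-V/def2-TZVP as the one at M06-2X/def2-TZVP plus 1.6 kcal/mol; 0.3 kcal/mol is the margin, as far as that span reaches from the median; such a margin covers the move from one level to the other and says nothing of the error left at the second. This step by the rule: -39.0 kcal/mol plus 1.6 kcal/mol comes to -37.4 kcal/mol; the calculation at ωB97M-V/def2-TZVP has -37.5 kcal/mol; the difference, 0.1 kcal/mol, is inside the margin.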